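On seeing `C/[CH:7]=[CH:2]\O.C=[C:1](C)[NH:5]N>>C=[C:1](C)[C@@H:2](O)[C@@H:7](C)[NH:5]N`, the forecaster thought of a four-centre rearrangement. In the drawn reactants, C1 carries a methylene end, a methyl group and the hydrazinyl group through N5. C2 carries a hydroxyl group, C7 carries a methyl group, and the two are joined by a double bond. In the drawn product, C1 keeps its methylene end and its methyl group, C2 keeps its hydroxyl group and C7 keeps its methyl group. C1-C2 forms, N5-C7 forms, N5-C1 breaks, and C2-C7 drops to a single bond. The outer nitrogen stays on N5 from one side of the arrow to the other. The reacting atoms C1, C2, C7 and N5 make up a ring of four atoms at the transition state. For the two molecules, partner A is `C=[C:1](C)[NH:5]N`, which bears C1 and N5, and partner B is `C/[CH:7]=[CH:2]\O`, which bears C2 and C7.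

The forecaster pictured C1 swapping one sigma partner for another. It reasoned that one sigma bond and one pi bond would be exchanged for two sigma bonds across the ring. The forecaster judged such a four-centre process to be thermally disfavoured. It argued that the nitrogen lone pair would give no help because N5 would itself be the migrating group and would have to come partly away from C1. The hydroxyl group on C2 should polarise the double bond. The forecaster reasoned that polarisation alone would be too weak to pay for a four-membered array with an incompletely bonded nitrogen. Therefore the forecaster expected a barrier above ordinary pericyclic values. It argued that bond breaking and bond forming would share the same ring. Both changes should be substantially advanced before the system could relax. The forecaster expected C1-C2 to be still stretched at the saddle point. It also expected N5-C1 to be clearly lengthened there. The forecaster reasoned that the step would trade a carbon-nitrogen sigma bond and the conjugation of the enol for a carbon-carbon bond and a new carbon-nitrogen bond. Such an exchange should be near thermoneutral or mildly exothermic. The forecaster inferred a transition state neither early nor late but central.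

How high is the climb, and how far have the bonds come at the top of it? The optimised saddle point has a single imaginary frequency of 481i cm-1. N5-C7 makes up 83% of the stretching of the three forming and breaking bonds in the imaginary mode, and C1-C2 makes up 15% of the stretching of the three forming and breaking bonds in the imaginary mode. For the energies, the level is ωB97M-V/def2-TZVP//B3LYP-D3(BJ)/def2-SVP in the gas phase and the energies are given in electronic energy, unless something else is named; a barrier is counted from the separated molecules. Keeping the structures of the saddle point and of the minima on both sides as B3LYP-D3(BJ)/def2-SVP gave them, the barrier in electronic energy above the separated molecules in the gas phase is 64.6 kcal/mol at B3LYP-D3(BJ)/def2-SVP, 69.9 kcal/mol at M06-2X/def2-TZVP and 69.8 kcal/mol at ωB97M-V/def2-TZVP. The blind forecast of 45.0 kcal/mol for the barrier in electronic energy above the separated molecules at ωB97M-V/def2-TZVP//B3LYP-D3(BJ)/def2-SVP in the gas phase was 24.8 kcal/mol too low.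

Reshaping the two molecules has its price, and the electronic distortion energy of partner A at B3LYP-D3(BJ)/def2-SVP in the gas phase, 43.7 kcal/mol, is larger than that of partner B, 32.3 kcal/mol. Their contact brings an electronic interaction energy of -11.4 kcal/mol between the two distorted partners at the transition state at B3LYP-D3(BJ)/def2-SVP in the gas phase. On the frontier orbitals, the gap from the HOMO of partner B to the LUMO of partner A at B3LYP-D3(BJ)/def2-SVP, 7.0 eV, is larger than the gap from the HOMO of partner A to the LUMO of partner B at B3LYP-D3(BJ)/def2-SVP, 6.6 eV.

The geometry of the path comes next. The new carbon-carbon link appears with C1-C2 measuring 1.52 Å at the product end of the path and C1-C2 measuring 1.73 Å at the transition state. The forecast of 2.10 Å for C1-C2 was 0.37 Å too long. Turning to the nitrogen, the path shows N5-C7 measuring 1.46 Å at the product end of the path and N5-C7 measuring 1.96 Å at the transition state. The old link of that nitrogen starts from N5-C1 measuring 1.38 Å at the reactant end of the path and stands at the saddle point as N5-C1 measuring 1.53 Å at the transition state. The forecast of 1.90 Å for N5-C1 was 0.37 Å too long.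

Electron counts give the second view of the same structure, and by bond order is meant the Wiberg bond order in the IAO basis, by charge the IAO charge, at B3LYP-D3(BJ)/def2-SVP. The path runs from a charge of -0.20 e on C7 at the reactant end of the path to a charge of -0.05 e on C7 at the transition state, and from a charge of -0.22 e on N5 at the reactant end of the path to a charge of -0.15 e on N5 at the transition state. Between the molecules, partner A has taken up 0.06 e of charge at the transition state, and partner B has given up 0.06 e of charge at the transition state. The saddle point carries C1-C2 with a bond order of 0.68 at the transition state, N5-C7 with a bond order of 0.48 and N5-C1 with a bond order of 0.86. The old double bond stands there as C2-C7 with a bond order of 1.11. Along the path the bonds change in one stage, and along the path C1-C2 changes before N5-C1. Bond by bond, C1-C2 stands at 69% of its change in bond order at the transition state, N5-C7 stands at 48% of its change in bond order and N5-C1 stands at 28% of its change in bond order. The three forming and breaking bonds have made 48% of their change in bond order on average. The blind forecast that the transition state would be central holds: the saddle point is central.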